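`[C:9](=O)(c1c(cccc1F)F)/[CH:6]=[CH:7]/c1ccc(cc1)-n1cncc1.O(C(C[S-:2])=O)C`

Note to self: how close does S2 have to come to C7 in the transition state, and what does that cost?

The step as drawn: `[C:9](=O)(c1c(cccc1F)F)/[CH:6]=[CH:7]/c1ccc(cc1)-n1cncc1.O(C(C[S-:2])=O)C>>c1(-n2ccnc2)ccc(cc1)[C@@H:7]([S:2]CC(=O)OC)/[CH:6]=[C:9](/[O-])c1c(F)cccc1F`. The reaction is a conjugate addition of a thiolate to an unsaturated carbonyl compound.

Reading the structures: S2 is the sulfur of the thioglycolate thiolate and carries the formal negative charge. A methylene group joins it to the methyl ester group. In the substrate, C7 and C6 share a carbon-carbon double bond, and each carries one hydrogen. C7 also bears a benzene ring, with an imidazole ring attached through nitrogen at the position opposite C7. C6 is bonded to C9, the carbonyl carbon. C9 bears a second benzene ring, with fluorine at both positions next to the carbon attached to C9.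

Comparing the two sides of the drawing: C7-S2 is a new bond, C6-C7 falls to a single bond, C9-C6 turns into a double bond, and the bond between C9 and its oxygen falls to a single bond. In the product, the formal negative charge stands on the oxygen attached to C9.

So what does the transition state look like? How far apart are S2 and C7, and how far has each bond changed?

GFN2-xTB yielded charges and Wiberg bond orders. The source of both energies and geometries is a neural network potential named OrbMol v2. The potential approximates ωB97M-V/def2-TZVPD. A small network trained on similar steps at the potential's target DFT level corrected both geometries and energies.

The computed structure has C7-S2 measuring 2.38 Å in the transition state. Set beside it is a C7-S2 distance of 1.92 Å at the product end. For the bonds themselves, the calculation yields a bond order of 0.37 for C7-S2 in the transition state, a bond order of 1.44 for C6-C7 and a bond order of 1.25 for C9-C6.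

Which partner gives electrons? The thioglycolate thiolate has given up electron density at the transition state, and the substrate has taken up electron density at the saddle point.

Now the cost. For the energies, barriers count from the two partners' complex, in gas-phase electronic energy.

How high is the climb? The calculation gives an activation barrier of 7.8 kcal/mol. The barrier is counted from a single conformer and arrangement of the partners, and a lower one may exist.

And the product side of the step? Here this step has a 4.6 kcal/mol reaction energy between the minima at either end. The saddle point lies below the separated partners.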